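The forecaster could see the structures, the bonds that change, the level and the medium, and it could see no number of the calculation. The drawing comes first. The step runs as `Cl[C:5]#[N+:4][N-:3]c1ccccc1.C[Se][CH:8]=[CH2:9]>>C[Se][C@H:8]1[N:3](c2ccccc2)[N:4]=[C:5](Cl)[CH2:9]1`. The step drawn here, read from left to right, is a 1,3-dipolar cycloaddition of a nitrile imine to an alkene. Partner A is `Cl[C:5]#[N+:4][N-:3]c1ccccc1`, which bears N3, N4 and C5, and partner B is `[CH2:9]=[CH:8][Se]C`, which bears C8 and C9.

What stands where on these structures? C5 carries the chlorine atom and is joined to N4, which is joined in turn to N3, the nitrogen with the phenyl group. As drawn, N4 bears the formal positive charge and N3 the formal negative one. C8 carries the methylselanyl group, and C9 is the terminal carbon of the alkene. Two bonds form, C5-C9 and N3-C8. The product holds a five-membered ring with two neighbouring nitrogen atoms.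

How should the two new bonds develop? The forecaster reasoned that the lone pairs on selenium would donate electron density into the alkene. C9 should then be the nucleophilic end. C5 should be the electrophilic end of the dipole, and the chlorine on it should reinforce that. The forecaster expected C9 to reach for C5 and this bond to run ahead. N3-C8 was expected to form later at the selenium-bearing carbon. The forecaster guessed a length for each bond, and it expected C5-C9 to be the shorter.

How high should the barrier be, and where should the transition state lie? The forecaster expected a small gap between the frontier orbitals of the two partners, with the selenium donor well paired to the acceptor orbital that the chlorine should lower. The forecaster expected a strongly exothermic ring closure, and it reasoned from that closure and from the gap toward a figure for the barrier. The forecaster inferred an early transition state from the same exothermic closure and from forming bonds that should still be long.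

The calculation now takes over. Which pair of frontier orbitals stands closer? Partner B has the HOMO of partner B at -5.7 eV at B3LYP-D3(BJ)/def2-SVP, and partner A has the LUMO of partner A at -2.4 eV at B3LYP-D3(BJ)/def2-SVP. The gap from the HOMO of partner A to the LUMO of partner B at B3LYP-D3(BJ)/def2-SVP, 6.3 eV, is larger than the gap from the HOMO of partner B to the LUMO of partner A at B3LYP-D3(BJ)/def2-SVP, 3.3 eV.

How high is the climb? The level is ωB97M-V/def2-TZVP//B3LYP-D3(BJ)/def2-SVP in the gas phase and the energies are given in electronic energy, unless something else is named; a barrier is counted from the separated molecules. For the whole step the calculation finds a reaction energy of -77.4 kcal/mol in electronic energy between the separate, relaxed molecules of the two sides at ωB97M-V/def2-TZVP//B3LYP-D3(BJ)/def2-SVP in the gas phase. The saddle point carries a single imaginary frequency of 204i cm-1. To reach it the molecules face a barrier in electronic energy above the separated molecules at ωB97M-V/def2-TZVP//B3LYP-D3(BJ)/def2-SVP in the gas phase that comes to 2.1 kcal/mol. The blind forecast of 9.0 kcal/mol for the barrier in electronic energy above the separated molecules at ωB97M-V/def2-TZVP//B3LYP-D3(BJ)/def2-SVP in the gas phase lies 6.9 kcal/mol over the calculated value.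

What do the forming bonds measure at that saddle point? The optimised structure has C5-C9 measuring 2.37 Å at the transition state. The forecast of 2.20 Å for C5-C9 is 0.17 Å shorter than the calculated value. At the nitrogen end it has N3-C8 measuring 2.73 Å. The forecast of 2.55 Å for N3-C8 is 0.18 Å shorter than the calculated value. For scale, the two bonds stand at C5-C9 measuring 1.51 Å at the product end of the path and N3-C8 measuring 1.45 Å.

One convention comes next: the charges are IAO charges and the bond orders are of Wiberg's kind, in the IAO basis, at B3LYP-D3(BJ)/def2-SVP. What do the orders show at the saddle point? The structure there has a C5-C9 bond order of 0.21 at the transition state and an N3-C8 bond order of 0.11. Beside them stand a C9-C8 bond order of 1.71 and an N4-N3 bond order of 1.40.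

How much charge has moved between the partners by then? Partner A has taken up 0.05 e of charge at the transition state, and partner B has given up 0.05 e of charge at the transition state.

What shape has the path, and where on it does the saddle point lie? The path runs in two stages through a single transition state, with no minimum between them. Along the path C5-C9 changes before N3-C8. The two forming bonds have made 16% of their change in bond order on average at the transition state. The blind forecast that the transition state would be early holds: the transition state is early.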